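`[CH2:9]=[N+:2]=[N-:5].C[Si](C)(C)[C:4](C)=[CH2:1]`

Two new bonds have to be made in this step: C9-C1 forms between two methylene carbons, and N5-C4 forms between the terminal nitrogen of the diazo unit and the substituted carbon of the alkene. In the same step, C9-N2 drops to a single bond and C1-C4 drops to a single bond. The drawn structures show no bond breaking outright, and every pair of atoms joined in the reactants stays joined in the product.

One reactant, `[CH2:9]=[N+:2]=[N-:5]`, is diazomethane, a chain of three heavy atoms. Its methylene carbon, C9, is joined to N2, and N2 is joined to the terminal nitrogen, N5. As drawn, N2 carries a positive formal charge and N5 a negative one, and C9 bears two hydrogens and no other group.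

The other reactant, `[CH2:1]=[C:4](C)[Si](C)(C)C`, is an alkene. Its methylene end, C1, bears two hydrogens and is doubly bonded to C4. C4 bears a methyl group and a trimethylsilyl group, so both substituents of the alkene stand on one carbon.

The product, `C[Si](C)(C)[C@:4]1(C)[N:5]=[N:2][CH2:9][CH2:1]1`, is a neutral five-membered ring that runs C4, N5, N2, C9, C1 and back to C4. N5 and N2 are drawn doubly bonded, as they are in diazomethane. C9 and C1 are now neighbouring methylene groups in the ring. The methyl and trimethylsilyl groups both remain on C4, which is now a ring carbon bonded to N5 and C1. C4 therefore carries four different groups, and the product is drawn with one configuration at that centre.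

This reaction's class has a card, which rests on 55 reactions of our own computing; each is, as drawn, a 1,3-dipolar cycloaddition of a diazo compound to an alkene, and has a path that joins its two ends; all of them are computed here along the path that bonds the substituted carbon of the alkene to the nitrogen end of the dipole, pair a diazo compound with a 1,1-disubstituted alkene, and vary in the group on the diazo carbon and in the second group on the carbon that bears a methyl group. Energies are electronic energies at ωB97M-V/def2-TZVP//B3LYP-D3(BJ)/def2-SVP in the gas phase; a barrier counts from the separated molecules. On the card the middle eight tenths of the barriers run from 11.4 kcal/mol to 22.4 kcal/mol, around a median of 16.9 kcal/mol. The card's test on itself: each member is left out in turn and given the median of the others; the mean absolute error is 3.8 kcal/mol, and 31% of the estimates lie within two kcal/mol. The card's estimate for this reaction, made without it, comes to 16.9 kcal/mol. The calculation gives a barrier of 14.7 kcal/mol. Among the card's barriers this one lies inside the span that holds eight of ten. The estimate missed by 2.2 kcal/mol, too high; that is smaller than the card's mean error of 3.8 kcal/mol. At the saddle point, for C9-C1 the card's middle eight tenths run from 2.11 Å to 2.24 Å, the card's estimate is 2.19 Å, the calculated length 2.21 Å; for N5-C4 the card's middle eight tenths run from 2.21 Å to 2.47 Å, the card's estimate is 2.32 Å, the calculated length 2.39 Å. The saddle point is early, judged by how far the bond changes have come.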